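`[N-:3]=[N+:9]=[O:8].COB(OC)[CH:4]=[CH2:7]>>COB(OC)[C@@H:4]1[O:8][N:9]=[N:3][CH2:7]1`

`[N-:3]=[N+:9]=[O:8].C1CC1[CH:4]=[CH2:7]>>C1CC1[C@@H:4]1[O:8][N:9]=[N:3][CH2:7]1`

The two reactions drawn here belong to one class: read from left to right, each is a 1,3-dipolar cycloaddition of nitrous oxide to an alkene.

Same in both members: the nitrous oxide, a chain of three atoms, N3, N9 and O8, with N9 in the middle carrying the formal plus charge and N3 the formal minus charge. Same too: the alkene unit, C4 double-bonded to C7, where C7 is a methylene end and C4 carries one hydrogen and the substituent. Two bonds form, in the same way in each reaction: O8-C4 closes at one end of the chain and N3-C7 closes at the other. As drawn, O8-N9 drops to a single bond, C4-C7 drops to a single bond, and nothing breaks outright. The one thing changed is the group on C4. In the dimethoxyboryl member that group is a boron atom bearing two methoxy groups, bonded straight to C4 through boron. In the cyclopropyl member it is a three-membered carbon ring, bonded to C4 through one ring carbon. Either way the group stands directly on a reacting atom, C4, the atom that gains the new bond to O8. Each product is a five-membered ring of C4, O8, N9, N3 and C7, with a nitrogen-nitrogen double bond between N9 and N3 and the group left on C4.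

The kind of energy and the medium stay the same throughout: electronic energy, in the gas phase; which barrier is the lower is said only for gaps over 1.0 kcal/mol; either member's barrier starts from the separated molecules; one set of geometries, from B3LYP-D3(BJ)/def2-SVP, serves both levels.

The dimethoxyboryl member comes to a barrier of 24.8 kcal/mol at B3LYP/def2-SVP, the cyclopropyl member to one of 26.8 kcal/mol; the dimethoxyboryl member's is the lower by 2.0 kcal/mol.

At B3LYP-D3(BJ)/def2-SVP one finds a barrier of 20.1 kcal/mol for the dimethoxyboryl member and of 22.4 kcal/mol for the cyclopropyl member: the dimethoxyboryl member has the lower one, by 2.3 kcal/mol.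

Going from B3LYP/def2-SVP to B3LYP-D3(BJ)/def2-SVP, the barrier of the dimethoxyboryl member moves by -4.7 kcal/mol, that of the cyclopropyl member by -4.4 kcal/mol; the gap between the two, counted as the cyclopropyl member's barrier less the dimethoxyboryl member's, changes from +2.0 kcal/mol to +2.3 kcal/mol, by 0.3 kcal/mol.

Across 107 counted pairs of 124 reactions in this class, the same change of level moves a barrier by 5.6 kcal/mol in the median and a pair's gap by 0.3 kcal/mol, sizes without sign; eight of ten gaps move by 0.8 kcal/mol or less; 55 of the pairs have a gap that is called at B3LYP/def2-SVP: at B3LYP-D3(BJ)/def2-SVP the order is kept in 50 of these, turned round in none and too close to call in 5; the count holds this pair too.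

With a further pair of the class in view, the gap at B3LYP/def2-SVP stands for the gap at B3LYP-D3(BJ)/def2-SVP, give or take 0.8 kcal/mol in eight cases of ten; the barriers themselves move at least twice as far: 5.6 kcal/mol in the median against 0.3 kcal/mol; the 0.8 kcal/mol comes from the spread of the gaps' moves and holds nothing of the error of either level.

With 0.3 kcal/mol, the move of this pair's gap lies within the 0.8 kcal/mol that eight of ten keep; the order of the two holds, with the dimethoxyboryl member the lower at B3LYP/def2-SVP as at B3LYP-D3(BJ)/def2-SVP.

How often such an estimate holds was counted on some computed cases of the class; for further cases it may hold less often.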